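`CC[C@H:8]([SiH3:7])[C:4](C)=[O:5]`

Let us read the board as drawn. C8 carries the silyl group, an ethyl group and one hydrogen, and it stands next to C4. C4 carries a methyl group and the carbonyl oxygen O5. We write the whole change out: `CC[C@H:8]([SiH3:7])[C:4](C)=[O:5]>>CC/[CH:8]=[C:4](\C)[O:5][SiH3:7]`. As drawn, from left to right, this step is a 1,3-shift of a silyl group from carbon to oxygen. Drawn this way, Si7-O5 forms, Si7-C8 breaks, C8-C4 rises to a double bond and C4-O5 drops to a single bond. The silicon ends up on the oxygen, and the ethyl group ends up on one carbon of the new double bond.

What should we look for from the structures alone? The forecaster reasoned that the new silicon-oxygen bond would outweigh the silicon-carbon bond it replaces. Trading a carbon-oxygen double bond for a carbon-carbon double bond should cost relatively little once that gain is counted. The forecaster thought that the more substituted alkene would help slightly. The forecaster expected a strongly favourable shift. For the climb, the forecaster pictured the oxygen lone pair attacking silicon with the carbon-silicon bond still largely intact. Silicon was thought to tolerate hypervalency well. It reasoned that a small silyl group with three hydrogens should migrate readily. The forecaster judged that the barrier would sit a bit below typical thermal shifts of carbon groups.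

Now we go to the numbers, and we fix our convention: energies are given in electronic energy at ωB97M-V/def2-TZVP//B3LYP-D3(BJ)/def2-SVP in the gas phase, unless something else is named, and a barrier is counted from the reactant at its lowest located minimum. The calculation gives a 27.2 kcal/mol barrier in electronic energy above the reactant at its lowest located minimum at ωB97M-V/def2-TZVP//B3LYP-D3(BJ)/def2-SVP in the gas phase. The blind forecast of 30.0 kcal/mol for the barrier in electronic energy above the reactant at its lowest located minimum at ωB97M-V/def2-TZVP//B3LYP-D3(BJ)/def2-SVP in the gas phase came out 2.8 kcal/mol too high.

How does that climb look across the methods we have? For the side-by-side view, on the geometries optimised at B3LYP-D3(BJ)/def2-SVP, the saddle point's and those of the minima on both sides, the barrier in electronic energy above the reactant at its lowest located minimum in the gas phase comes to 30.6 kcal/mol at B3LYP-D3(BJ)/def2-SVP, 28.8 kcal/mol at B3LYP-D3(BJ)/def2-TZVP, 32.8 kcal/mol at ωB97X-D/6-311+G(d,p), 29.3 kcal/mol at ωB97X-D/def2-TZVP and 27.2 kcal/mol at ωB97M-V/def2-TZVP. We now hold each one against the starting point of the comparison. Going from B3LYP-D3(BJ)/def2-SVP to B3LYP-D3(BJ)/def2-TZVP//B3LYP-D3(BJ)/def2-SVP, in electronic energy in the gas phase, lowers the barrier, counted from the reactant at its lowest located minimum, by 1.8 kcal/mol. Two more comparisons belong on the board. Going from B3LYP-D3(BJ)/def2-SVP to ωB97X-D/def2-TZVP//B3LYP-D3(BJ)/def2-SVP, in electronic energy in the gas phase, lowers the barrier, counted from the reactant at its lowest located minimum, by 1.3 kcal/mol, while going from B3LYP-D3(BJ)/def2-SVP to ωB97X-D/6-311+G(d,p)//B3LYP-D3(BJ)/def2-SVP, in electronic energy in the gas phase, raises the barrier, counted from the reactant at its lowest located minimum, by 2.2 kcal/mol.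

Last, we surround the molecule with a continuum. Going from the gas phase to a conductor-like polarizable continuum model of acetonitrile at B3LYP-D3(BJ)/def2-SVP, in electronic energy, moves the barrier, counted from the reactant at its lowest located minimum, by 0.2 kcal/mol, which counts as about the same, and going from the gas phase to the SMD (solvation model based on density) continuum model of acetonitrile at B3LYP-D3(BJ)/def2-SVP, in electronic energy, moves the barrier, counted from the reactant at its lowest located minimum, by 0.5 kcal/mol, which counts as about the same. A second solvent goes up beside it. Going from the gas phase to a conductor-like polarizable continuum model of toluene at B3LYP-D3(BJ)/def2-SVP, in electronic energy, moves the barrier, counted from the reactant at its lowest located minimum, by 0.1 kcal/mol, which counts as about the same, and going from the gas phase to the SMD (solvation model based on density) continuum model of toluene at B3LYP-D3(BJ)/def2-SVP, in electronic energy, moves the barrier, counted from the reactant at its lowest located minimum, by 0.2 kcal/mol, which counts as about the same.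

Where does the step lead us? The path ends at a -10.6 kcal/mol reaction energy in electronic energy between the minima at the two ends of the path at ωB97M-V/def2-TZVP//B3LYP-D3(BJ)/def2-SVP in the gas phase. The calculation adds a -8.4 kcal/mol reaction energy in electronic energy between the minima at the two ends of the path at B3LYP-D3(BJ)/def2-SVP in the gas phase. We also have a -7.7 kcal/mol reaction energy in electronic energy between the separate, relaxed molecules of the two sides at ωB97M-V/def2-TZVP//B3LYP-D3(BJ)/def2-SVP in the gas phase. The blind forecast of -22.0 kcal/mol for the reaction energy in electronic energy between the separate, relaxed molecules of the two sides at ωB97M-V/def2-TZVP//B3LYP-D3(BJ)/def2-SVP in the gas phase came out 14.3 kcal/mol too low.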